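Question: for the step `C/[C:9](O)=[N:6]\[NH:7][CH:4]=O>>C[C:9]1(O)[N:6]([CH:4]=O)[NH:7]1`, say which bonds change, in what sequence they change along the path, where the transition state lies and what the climb costs.

Start with the groups as drawn. In the reactant `C/[C:9](O)=[N:6]\[NH:7][CH:4]=O` the carbon C9 carries a methyl group and a hydroxyl group and is double-bonded to N6. N6 is joined to N7, and N7 bears one hydrogen and the formyl carbon C4. In the product `C[C:9]1(O)[NH:7][N:6]1[CH:4]=O` the atoms C9, N6 and N7 make up a three-membered ring, and the formyl group now sits on N6 while N7 keeps its hydrogen. Reading one drawing against the other gives the list of changes. N7-C9 forms. C4-N6 forms. N7-C4 breaks. C9-N6 drops to a single bond. The reacting atoms C9, N6, N7 and C4 make a ring of four atoms at the transition state.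

What would one expect from the structures alone? The forecaster reasoned that a formyl shift between two neighbouring nitrogens coupled to the closure of a small ring should be costly. It reasoned that C9 gives up its double bond and becomes tetrahedral, and that the formyl group would have to bridge the two nitrogens at the top of the path. The forecaster thought the methyl and hydroxyl groups on C9 would offer no real help, and it expected a large barrier with nothing at hand to assist. For the sequence, the forecaster pictured the lone pair on N6 attacking C4 at the outset, so that the formyl shift would open the path. The forecaster argued that N7 could close onto C9 only once the formyl group had left it, so the ring closure should come afterwards. It therefore expected two stages through one transition state. The forecaster judged that the transition state should sit centrally, with the formyl shift partly done and the closure still to come.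

Now the path itself, from the reactant end. Two conventions stand in front: unless something else is named, an energy here is an electronic energy at B3LYP-D3(BJ)/def2-SVP in the gas phase, and a barrier is counted from the minimum at the reactant end of the path; and the bond orders are of Wiberg's kind, in the IAO basis. The place to look at the beginning is the pair of nitrogen contacts, N7 toward C9 and N6 toward C4: at 25% of the stretch of the path in which the bonds change the electronic energy at B3LYP-D3(BJ)/def2-SVP in the gas phase is 64.1 kcal/mol above the minimum at the reactant end of the path, with N7-C9 at 1.60 Å (bond order 0.65), C4-N6 at 2.52 Å (0.05), N7-C4 at 1.43 Å (1.00). A marker for the ring-closing bond is that N7-C9 reaches half of its change at 14% of the stretch of the path in which the bonds change. Next, look at the formyl carbon between its two nitrogens, close to the top of the path: at 74% of the stretch of the path in which the bonds change the electronic energy at B3LYP-D3(BJ)/def2-SVP in the gas phase is 72.4 kcal/mol above the minimum at the reactant end of the path, with N7-C9 at 1.50 Å (bond order 0.82), C4-N6 at 1.68 Å (0.62), N7-C4 at 1.62 Å (0.61).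

As for the location of the saddle point, the transition state comes at 70% of the stretch of the path in which the bonds change. There, at the transition state, N7-C9 is further along than C4-N6. On the sequence of the two new bonds, the blind forecast that C4-N6 would change before N7-C9 along the path does not hold: along the path C4-N6 lags behind N7-C9. The forecast that the path would run in two stages holds: the path runs in two stages through a single transition state, with no minimum between them. Regarding the character of the saddle point, the forecast that the transition state would be central holds: judged by how far the bond changes have come, the transition state is central.

What remains is the cost. The top of this path corresponds to a 73.4 kcal/mol barrier in electronic energy above the minimum at the reactant end of the path at B3LYP-D3(BJ)/def2-SVP in the gas phase. Single-point energies on the same geometries yield a 67.8 kcal/mol barrier in electronic energy above the minimum at the reactant end of the path at ωB97M-V/def2-TZVP//B3LYP-D3(BJ)/def2-SVP in the gas phase. For the height of the climb, the blind forecast of 55.0 kcal/mol for the barrier in electronic energy above the minimum at the reactant end of the path at B3LYP-D3(BJ)/def2-SVP in the gas phase lies 18.4 kcal/mol under the calculated value.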